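`[H]/N=[CH:8]/[C@@H:3](O)[CH2:2][NH:5]C`

Let us start with what stands on the board. C3 carries a hydroxyl group and a hydrogen, and it is joined to the imine carbon C8 and to the methylene carbon C2. C8 has a double bond to a nitrogen that carries only a hydrogen. N5 sits on C2 and carries a methyl group and a hydrogen. The step we want to think through is `[H]/N=[CH:8]/[C@@H:3](O)[CH2:2][NH:5]C>>O[CH:3]=[CH2:2].[H]/N=[CH:8]/[NH:5]C`. Reading across the arrow, we see what must happen: N5-C8 forms, C3-C8 breaks, C2-N5 breaks, and C3-C2 rises to a double bond. The reacting atoms make up a ring of four atoms at the transition state.

From these structures one would expect a definite order of events. The forecaster reasoned that the methyl group on N5 would keep that nitrogen nucleophilic. It pictured N5 swinging from C2 to C8 as one motion. The electrons of C2-N5 should stay on N5 and pass into C8. The forecaster expected C2-N5 to change before C3-C8. The forecaster reasoned that the hydroxyl group on C3 would then let C3-C8 break, with its electrons going into the new carbon-carbon double bond. The one saddle point should then sit toward the late side of the path, and the profile should have two stages. The forecaster argued that the lone pair on N5 and the hydroxyl group would lower the cost of this shift, yet the step should remain demanding.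

With these expectations on the board, we walk the path from the reactant end. Energies are given in electronic energy at B3LYP-D3(BJ)/def2-SVP in the gas phase, unless something else is named, and a barrier is counted from the minimum at the reactant end of the path. Throughout, the bond orders are of Wiberg's kind, in the IAO basis. Take N5 and C8 on the climb: 25% into the stretch of the path in which the bonds change, the electronic energy at B3LYP-D3(BJ)/def2-SVP in the gas phase stands at 35.7 kcal/mol above the minimum at the reactant end of the path; N5-C8 is 1.78 Å long (bond order 0.47), C3-C8 is 1.58 Å long (0.90), C2-N5 is 1.49 Å long (0.96).

Where does the transition state lie? The transition state lies at 63% of the stretch of the path in which the bonds change. On position, the blind forecast that the transition state would be late does not hold: judged by how far the bond changes have come, the transition state is central.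

Now the height of that saddle point. The calculation gives a barrier of 64.9 kcal/mol in electronic energy above the minimum at the reactant end of the path at B3LYP-D3(BJ)/def2-SVP in the gas phase. Beside it we set a barrier of 69.1 kcal/mol in electronic energy above the minimum at the reactant end of the path at ωB97M-V/def2-TZVP//B3LYP-D3(BJ)/def2-SVP in the gas phase. The blind forecast of 42.0 kcal/mol for the barrier in electronic energy above the minimum at the reactant end of the path at B3LYP-D3(BJ)/def2-SVP in the gas phase lies 22.9 kcal/mol under the calculated value.

And do the bonds change together or one after the other? Along the path C3-C8 lags behind N5-C8, and along the path C2-N5 lags behind N5-C8. The blind forecast that C2-N5 would change before C3-C8 along the path stays open: the calculation does not settle it. As for the profile, the forecast that the path would run in two stages does not hold: the path runs in one stage.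

Then we read N5-C8, C3-C8 and C2-N5 once more: 98% into the stretch of the path in which the bonds change, the electronic energy at B3LYP-D3(BJ)/def2-SVP in the gas phase stands at 28.2 kcal/mol above the minimum at the reactant end of the path; N5-C8 is 1.38 Å long (bond order 1.12), C3-C8 is 2.52 Å long (0.03), C2-N5 is 2.51 Å long (0.01). The point at 98% of that stretch is not the path's end: its energy stands 34.1 kcal/mol above the minimum at the product end of the path. We end on a reaction energy in electronic energy between the minima at the two ends of the path at B3LYP-D3(BJ)/def2-SVP in the gas phase that comes to -5.9 kcal/mol.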